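On seeing `NCO` and `CNN`, the forecaster thought of a cyclic double hydrogen transfer tied to the cleavage of a carbon-nitrogen bond. The labelled step is `N[CH2:3][OH:9].N[NH:6][CH3:4]>>N[CH:3]=[O:9].N[NH2:6].[CH4:4]`. Read off the drawn structures, three bonds break and two form. C3-H3 breaks and H3-C4 forms, which places H3 on the methyl carbon in the product `[CH4:4]`. O9-H9 breaks and H9-N6 forms, giving `N[NH2:6]`. C4-N6 breaks, and C3-O9 rises to a double bond in `N[CH:3]=[O:9]`. The reacting atoms C3, H3, C4, N6, H9 and O9 form a ring of six atoms at the transition state.

The forecaster reasoned that the ring itself would cost little and that the electronic demand would be severe. It reasoned that a saturated methyl carbon offers no acceptor orbital of its own for a hydride-like hydrogen. The methyl carbon was expected to take up H3 only once its bond to N6 had been loosened, so that bond should be strongly stretched at the saddle point. The forecaster argued that the amino group on C3 and the developing carbonyl group would help the donor side. It thought that the second nitrogen of the hydrazine would make N6 a reasonable acceptor for H9. Even with this help, the barrier was expected to stand above those of ordinary hydride or proton transfers. From the need to break the carbon-nitrogen bond, the forecaster concluded that the transition state should be late, with the oxygen-hydrogen bond stretched beyond its normal length.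

The geometry comes next. At the saddle point the calculation gives H3-C4 at 1.65 Å and H9-N6 at 1.05 Å and C3-H3 at 1.23 Å and O9-H9 at 1.69 Å and C4-N6 at 2.13 Å at the transition state. For the electronic description, the bond orders are of Wiberg's kind, in the IAO basis and the charges are IAO charges, at B3LYP-D3(BJ)/def2-SVP on the data set's geometries. On the hydrogen between oxygen and nitrogen: O9-H9 has made 85% of its change in bond order at the transition state, and H9-N6 has made 83% of its change in bond order. On the hydrogen between the two carbons: C3-H3 has made 31% of its change in bond order, and H3-C4 has made 29% of its change in bond order. For the carbon-nitrogen bond, C4-N6 has made 60% of its change in bond order. Across the ring, on average the several forming and breaking bonds stand at 57% of their change in bond order, and the calculation gives a synchronicity of 0.76 at the transition state. The charges at the two ends of the cleaving bond are a charge of -0.33 e on C4 at the transition state and a charge of -0.30 e on N6.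

The question of height remains. For what follows, energies are given in electronic energy at B3LYP-D3/TZVP in the gas phase, unless something else is named, and a barrier is counted from the separate reactants, each as the data set optimised it on its own. The RGD1 data set gives the energies, at B3LYP-D3/TZVP; ours, on the set's geometries, are the bond orders and charges, at B3LYP-D3(BJ)/def2-SVP; the set assigned the saddle point to this reaction with a trained classifier, and it reports no path followed from it at a DFT level. The calculation gives a 78.2 kcal/mol barrier in electronic energy at B3LYP-D3/TZVP in the gas phase (above the separate reactants, each as the data set optimised it on its own). Between the two sides it gives a reaction energy of -15.0 kcal/mol in electronic energy at B3LYP-D3/TZVP in the gas phase (between the molecules of the two sides, each as the data set optimised it on its own). The back reaction faces a reverse barrier of 93.3 kcal/mol in electronic energy at B3LYP-D3/TZVP in the gas phase (above the separate products, each as the data set optimised it on its own).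

The verdicts can now be taken item by item. On the barrier: the blind forecast of 58.0 kcal/mol for the barrier in electronic energy at B3LYP-D3/TZVP in the gas phase (above the separate reactants, each as the data set optimised it on its own) lies 20.2 kcal/mol under the calculated value. On the character of the saddle point: the blind forecast that the transition state would be late does not hold: this is a central transition state. On the oxygen-hydrogen distance: the blind forecast of 1.25 Å for O9-H9 at the transition state is 0.44 Å shorter than the calculated value. On the carbon-nitrogen distance: the forecast of 2.05 Å for C4-N6 is 0.08 Å shorter than the calculated value and counts as a hit.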